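`CC(=O)/[CH:2]=[N+:6](/C)[O-:1].CC[C:3]#[C:7]C`

On the nitrone, C2 carries an acetyl group and a hydrogen, and N6 carries a methyl group and the oxygen O1. On the alkyne, C3 bears an ethyl group and C7 a methyl group. The reaction as drawn: `CC(=O)/[CH:2]=[N+:6](/C)[O-:1].CC[C:3]#[C:7]C>>CC[C:3]1=[C:7](C)[O:1][N:6](C)[C@@H:2]1C(C)=O`. The step drawn here, read from left to right, is a 1,3-dipolar cycloaddition of a nitrone to an alkyne. Two bonds form, C2-C3 and O1-C7, and C2-N6 drops to a single bond. The ring of the product has five atoms as drawn: O1, N6, C2, C3 and C7.

Now the forecast from the structures alone. One would expect the acetyl group on C2 to lower the accepting orbital of the nitrone and so help the interaction with the alkyne. The two alkyl groups should raise the donor level of the alkyne. The forecaster reasoned that these groups would also add some cost as C3 and C7 become trigonal. It judged that an internal alkyne would be somewhat less reactive than a terminal one. For the overall energy, the forecaster reasoned that spending one pi bond of the alkyne and the carbon-nitrogen pi bond of the nitrone on two new sigma bonds should be strongly downhill. It thought that lost conjugation between the acetyl group and the former dipole at C2 would reduce that gain slightly.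

Convention for my numbers: unless the sentence names something else, read every energy as electronic energy at ωB97M-V/def2-TZVP on geometries from B3LYP-D3(BJ)/def2-SVP in the gas phase and every barrier as measured from the separated molecules. The climb to the saddle point comes out as a barrier of 12.3 kcal/mol in electronic energy above the separated molecules at ωB97M-V/def2-TZVP//B3LYP-D3(BJ)/def2-SVP in the gas phase. The blind forecast of 17.0 kcal/mol for the barrier in electronic energy above the separated molecules at ωB97M-V/def2-TZVP//B3LYP-D3(BJ)/def2-SVP in the gas phase proved 4.7 kcal/mol too high.

Next, the kinds of energy, one at a time. Once the vibrations enter, the saddle point stands at a barrier of 13.3 kcal/mol in electronic energy with zero-point energy above the separated molecules at ωB97M-V/def2-TZVP//B3LYP-D3(BJ)/def2-SVP in the gas phase. At B3LYP-D3(BJ)/def2-SVP in the gas phase, electronic energy with zero-point energy in place of electronic energy moves the barrier, counted from the separated molecules, by 1.0 kcal/mol: the two values count as about the same. Enthalpy comes next, with a barrier of 12.7 kcal/mol in enthalpy above the separated molecules at ωB97M-V/def2-TZVP//B3LYP-D3(BJ)/def2-SVP in the gas phase. At B3LYP-D3(BJ)/def2-SVP in the gas phase, enthalpy in place of electronic energy moves the barrier, counted from the separated molecules, by 0.4 kcal/mol: the two values count as about the same. Then free energy, where the harmonic treatment places a barrier of 28.6 kcal/mol in free energy (harmonic, 1 atm) above the separated molecules at ωB97M-V/def2-TZVP//B3LYP-D3(BJ)/def2-SVP in the gas phase. At B3LYP-D3(BJ)/def2-SVP in the gas phase, free energy (harmonic, 1 atm) in place of electronic energy raises the barrier, counted from the separated molecules, by 16.3 kcal/mol.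

The treatment of low modes after Grimme gives each vibration an entropy between that of a harmonic oscillator and that of a free rotor, closer to the rotor the softer the vibration, while zero-point energy and enthalpy stay harmonic. With that treatment the saddle point stands at a barrier of 27.9 kcal/mol in free energy (low modes after Grimme, 1 atm) above the separated molecules at ωB97M-V/def2-TZVP//B3LYP-D3(BJ)/def2-SVP in the gas phase. The standard state is the remaining switch: the harmonic route gives a barrier of 26.7 kcal/mol in free energy (harmonic, 1 M) above the separated molecules at ωB97M-V/def2-TZVP//B3LYP-D3(BJ)/def2-SVP in the gas phase, and the low-mode route gives a barrier of 26.0 kcal/mol in free energy (low modes after Grimme, 1 M) above the separated molecules at ωB97M-V/def2-TZVP//B3LYP-D3(BJ)/def2-SVP in the gas phase.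

Now the zero of the count. The two partners can first sit together as a complex, and starting there gives a barrier of 18.7 kcal/mol in electronic energy above the complex of the two partners at ωB97M-V/def2-TZVP//B3LYP-D3(BJ)/def2-SVP in the gas phase. The same start in free energy gives a barrier of 22.9 kcal/mol in free energy (harmonic, 1 M) above the complex of the two partners at ωB97M-V/def2-TZVP//B3LYP-D3(BJ)/def2-SVP in the gas phase. Counted from the complex of the two partners the barrier in electronic energy at B3LYP-D3(BJ)/def2-SVP in the gas phase is 8.6 kcal/mol higher than counted from the separated molecules. The depth of the complex is no sharp number here: in a double-zeta basis close partners borrow each other's basis functions, and that lowers both the complex and the transition state by a few kcal/mol against the separated molecules.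

Last, where the step leads. The step ends with a reaction energy that comes to -41.9 kcal/mol in electronic energy between the minima at the two ends of the path at ωB97M-V/def2-TZVP//B3LYP-D3(BJ)/def2-SVP in the gas phase. The calculation also holds a reaction energy that comes to -36.5 kcal/mol in electronic energy between the minima at the two ends of the path at B3LYP-D3(BJ)/def2-SVP in the gas phase. It closes on a reaction energy that comes to -50.5 kcal/mol in electronic energy between the separate, relaxed molecules of the two sides at ωB97M-V/def2-TZVP//B3LYP-D3(BJ)/def2-SVP in the gas phase. The blind forecast of -40.0 kcal/mol for the reaction energy in electronic energy between the separate, relaxed molecules of the two sides at ωB97M-V/def2-TZVP//B3LYP-D3(BJ)/def2-SVP in the gas phase proved 10.5 kcal/mol too high.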